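Two bonds have to be made in `COC(=O)[C:3]1=[CH:8][CH:7]=[CH:4]C1.CCC[CH:5]=[O:9]>>CCC[C@@H:5]1[C@@H:4]2C[C@@:3](C(=O)OC)([CH:8]=[CH:7]2)[O:9]1`: C4-C5 and C3-O9, and no bond breaks. Along the way C5-O9, C8-C3 and C4-C7 each drop to a single bond, and C7-C8 rises to a double bond. As drawn, from left to right, this step is a hetero-Diels-Alder reaction of a diene with a heterodienophile. The diene is a five-membered ring built from C3, C8, C7, C4 and a methylene carbon that joins C3 to C4, and C3 carries the ester group. In `CCC[CH:5]=[O:9]`, C5 carries the propyl group and is double-bonded to O9. In the product, C3 bears both the ester group and O9, C4 is bonded to C5, and the one carbon-carbon double bond is C7-C8. The saddle point and the minima on both sides were optimised at B3LYP-D3(BJ)/def2-SVP in the gas phase, and every other level named below is a single point on those geometries. At that saddle point the reacting atoms form a ring of six atoms, the arrangement is exo with the propyl group as the reference group, and the non-reacting carbonyl group on C3 is s-trans. How high is the barrier at the geometry's own level? How far does that number differ at each of the other levels, and what reaction energy does each level give?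

What follows is electronic energy at B3LYP-D3(BJ)/def2-SVP in the gas phase, with each barrier counted from the separated molecules, wherever nothing else is named. The shifts come ahead of the barriers themselves, one level at a time. First in the series, with B3LYP-D3(BJ)/def2-SVP as the reference, B3LYP/def2-SVP//B3LYP-D3(BJ)/def2-SVP gives a barrier, counted from the separated molecules, that is 8.0 kcal/mol higher, in electronic energy in the gas phase. Next, with another functional, with B3LYP-D3(BJ)/def2-SVP as the reference, ωB97X-D/def2-SVP//B3LYP-D3(BJ)/def2-SVP gives a barrier, counted from the separated molecules, that is 2.5 kcal/mol higher, in electronic energy in the gas phase. Then, with that functional and another basis set, with B3LYP-D3(BJ)/def2-SVP as the reference, ωB97X-D/6-311+G(d,p)//B3LYP-D3(BJ)/def2-SVP gives a barrier, counted from the separated molecules, that is 4.6 kcal/mol higher, in electronic energy in the gas phase. Last, with a further functional and basis set, with B3LYP-D3(BJ)/def2-SVP as the reference, M06-2X/6-31G(d)//B3LYP-D3(BJ)/def2-SVP gives a barrier, counted from the separated molecules, that is 1.4 kcal/mol higher, in electronic energy in the gas phase.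

Now the barriers themselves, in the same order. The reference level has a 21.8 kcal/mol barrier in electronic energy above the separated molecules at B3LYP-D3(BJ)/def2-SVP in the gas phase. The first single point brings a 29.8 kcal/mol barrier in electronic energy above the separated molecules at B3LYP/def2-SVP//B3LYP-D3(BJ)/def2-SVP in the gas phase. Next stands a 24.3 kcal/mol barrier in electronic energy above the separated molecules at ωB97X-D/def2-SVP//B3LYP-D3(BJ)/def2-SVP in the gas phase. Then comes a 26.4 kcal/mol barrier in electronic energy above the separated molecules at ωB97X-D/6-311+G(d,p)//B3LYP-D3(BJ)/def2-SVP in the gas phase. The series closes with a 23.2 kcal/mol barrier in electronic energy above the separated molecules at M06-2X/6-31G(d)//B3LYP-D3(BJ)/def2-SVP in the gas phase.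

The two ends of the step remain, again level by level. The reference level has a reaction energy that comes to -1.7 kcal/mol in electronic energy between the separate, relaxed molecules of the two sides at B3LYP-D3(BJ)/def2-SVP in the gas phase. The first single point brings a reaction energy that comes to 5.7 kcal/mol in electronic energy between the separate, relaxed molecules of the two sides at B3LYP/def2-SVP//B3LYP-D3(BJ)/def2-SVP in the gas phase. Next stands a reaction energy that comes to -7.2 kcal/mol in electronic energy between the separate, relaxed molecules of the two sides at ωB97X-D/def2-SVP//B3LYP-D3(BJ)/def2-SVP in the gas phase. Then comes a reaction energy that comes to -3.2 kcal/mol in electronic energy between the separate, relaxed molecules of the two sides at ωB97X-D/6-311+G(d,p)//B3LYP-D3(BJ)/def2-SVP in the gas phase. The series closes with a reaction energy that comes to -9.4 kcal/mol in electronic energy between the separate, relaxed molecules of the two sides at M06-2X/6-31G(d)//B3LYP-D3(BJ)/def2-SVP in the gas phase.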